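Groups first, on the reaction as drawn: `C[C:9]1=[CH:5][CH:1]=[C:7](c2c(F)c(F)c(F)c(F)c2F)[CH2:4][S:6](=O)(=O)[CH2:8]1>>C[C:9](/[CH:5]=[CH:1]\[C:7](c1c(F)c(F)c(F)c(F)c1F)=[CH2:4])=[CH2:8].O=[S:6]=O`. The reactant is a seven-membered ring of six carbons and one sulfur, and that sulfur carries two oxygens. The sulfur is S6, and its two neighbours in the ring are C4 and C8. Each of these is a methylene carbon with two hydrogens and nothing else on it. The substituents stand on the next ring atoms. C7, bonded to C4, carries a pentafluorophenyl group, a benzene ring with fluorine on each of its five open positions. C9, bonded to C8, carries a methyl group. Between C7 and C9 lie C1 and C5, each with one hydrogen. The ring's two double bonds are C7-C1 and C5-C9, joined through the single bond C1-C5. The two methylene carbons on the sulfur therefore have different surroundings: C4 stands next to the carbon with the aryl group, C8 next to the carbon with the methyl group.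

The step drawn here, read from left to right, is a cheletropic loss of sulfur dioxide from a 2,7-dihydrothiepine 1,1-dioxide to a hexa-1,3,5-triene whose middle double bond is cis along the chain.

Now the bonds, atom by atom. Two bonds break, C4-S6 and C8-S6, and the sulfur leaves with its two oxygens as sulfur dioxide. The drawing has no new bond between atoms that were apart. The six carbons stay linked as one chain, running from C4 through C7, C1, C5 and C9 to C8, and the two carbons that held the sulfur become the ends of that chain. The double bonds move along it. C4-C7 rises to a double bond. C1-C5 rises to a double bond. C9-C8 rises to a double bond. C7-C1 drops to a single bond, and C5-C9 drops to a single bond. The reactant's two carbon-carbon double bonds thus give way to three in the product. The substituents stay where they were: the pentafluorophenyl group remains on C7, now an inner carbon of the chain with the methylene end C4 beside it, and the methyl group remains on C9, with the methylene end C8 beside it.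

How far a bond has come means the share that it has made of its change in Wiberg bond order between the path's two ends; energies are electronic, at B3LYP-D3(BJ)/def2-SVP, in the gas phase, counted from the minimum at the reactant end of the path. This step's barrier is 20.2 kcal/mol and its reaction energy +11.1 kcal/mol. The saddle point has C4-S6 at 2.53 Å (bond order 0.20) and C8-S6 at 2.14 Å (bond order 0.42). At the saddle point the two breaking bonds have come 59% of their way on the mean; its class, 106 steps computed alike, has a median of 64%, with eight of ten from 59% to 67%: this step lies at the lower edge of that span, within a point of its end. Of these steps the half with a reaction energy of +12.3 kcal/mol or under has its saddle points at a median of 63%, the other half at 65%: 2 points apart, the less uphill half the less far along, but step by step the tie is weak (a correlation of +0.47 between reaction energy and progress; under +0.50): in this class the two halves do not part clearly; this step is of the less uphill half. Three classes, computed alike and ordered by their median reaction energies, each with that median and, behind it, the median of how far the bonds have come at its saddle points: 207 steps of the kind a 1,3-dipolar cycloaddition of a nitrile ylide to an alkyne: -86.8 kcal/mol, 19%; 246 steps of the kind a retro-Diels-Alder loss of carbon dioxide from the bicyclic adduct of a 2-pyrone and an alkene: -9.5 kcal/mol, 54%; this step's own class, 106 steps: +12.3 kcal/mol, 64%. Within 5 points of the median of this step's class: there lie eight of ten or more of its steps, and so much a next step of the class has to allow for. On the same geometries the more reliable ωB97M-V/def2-TZVP gives this step a barrier of 36.1 kcal/mol and a reaction energy of +19.7 kcal/mol. At ωB97M-V/def2-TZVP the median reaction energy for this step's class would be about +22 kcal/mol in place of +12.3 kcal/mol.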